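`[H]/N=[C:4](\[C:7](C)=[N:1]\C)[N:2](N)N`

Let us start with the ring in which the bonds change: at the saddle point the reacting atoms N1, C7, C4 and N2 form a ring of four. We draw the reactant, `[H]/N=[C:4](\[C:7](C)=[N:1]\C)[N:2](N)N`, on the left of the board. It is an open chain. C4 carries an imine nitrogen with its hydrogen, the nitrogen N2 with two amino groups, and the carbon C7. C7 in turn bears a methyl group and is drawn with a double bond to N1, which has a methyl group of its own.

On the right we draw the product, `[H]/N=[C:4]1\[C-:7](C)[N:1](C)[N+:2]1(N)N`. Here N2-N1 forms, and this is the one new bond of the step; no bond breaks. C7-N1 drops to a single bond. As drawn, N2 now has four neighbours and a formal positive charge, and C7 carries a formal negative charge. The whole step is `[H]/N=[C:4](\[C:7](C)=[N:1]\C)[N:2](N)N>>[H]/N=[C:4]1\[C-:7](C)[N:1](C)[N+:2]1(N)N`.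

The saddle point and the minima on both sides of it were optimised at B3LYP-D3(BJ)/def2-SVP, and every other level we look at is a single point on those same structures. What do we want to learn from them? How high is the barrier to closing N2-N1 at each level? How far do the reaction energies differ from one level to the next? And by how much does each level shift the barrier against the level of the geometries?

Before any energy goes on the board, we fix our convention: what follows is electronic energy at B3LYP-D3(BJ)/def2-SVP in the gas phase wherever nothing else is named, with each barrier counted from the minimum at the reactant end of the path.

Now the barriers. Keeping the structures of the saddle point and of the minima on both sides as B3LYP-D3(BJ)/def2-SVP gave them, the barrier in electronic energy above the minimum at the reactant end of the path in the gas phase is 75.9 kcal/mol at B3LYP-D3(BJ)/def2-SVP, 76.6 kcal/mol at B3LYP/def2-SVP, 79.2 kcal/mol at M06-2X/def2-TZVP and 78.7 kcal/mol at ωB97M-V/def2-TZVP.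

Next we turn to the two ends of the path. With the geometry's own level we get a reaction energy of 65.6 kcal/mol in electronic energy between the minima at the two ends of the path at B3LYP-D3(BJ)/def2-SVP in the gas phase. The same functional taken bare of its correction term yields a reaction energy of 66.6 kcal/mol in electronic energy between the minima at the two ends of the path at B3LYP/def2-SVP//B3LYP-D3(BJ)/def2-SVP in the gas phase. Then we write down a reaction energy of 63.4 kcal/mol in electronic energy between the minima at the two ends of the path at M06-2X/def2-TZVP//B3LYP-D3(BJ)/def2-SVP in the gas phase. Beside it stands a reaction energy of 63.3 kcal/mol in electronic energy between the minima at the two ends of the path at ωB97M-V/def2-TZVP//B3LYP-D3(BJ)/def2-SVP in the gas phase.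

That leaves the shifts in the barrier, which we take in the same order of levels. Set against B3LYP-D3(BJ)/def2-SVP, B3LYP/def2-SVP//B3LYP-D3(BJ)/def2-SVP moves the barrier, counted from the minimum at the reactant end of the path, by 0.7 kcal/mol, which counts as about the same, both in electronic energy in the gas phase. Set against B3LYP-D3(BJ)/def2-SVP, M06-2X/def2-TZVP//B3LYP-D3(BJ)/def2-SVP raises the barrier, counted from the minimum at the reactant end of the path, by 3.3 kcal/mol, both in electronic energy in the gas phase. Set against B3LYP-D3(BJ)/def2-SVP, ωB97M-V/def2-TZVP//B3LYP-D3(BJ)/def2-SVP raises the barrier, counted from the minimum at the reactant end of the path, by 2.8 kcal/mol, both in electronic energy in the gas phase.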